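`COc1ccc([C:3]2=[CH:2][CH:1]=[CH:7][C@@H:9]2[SiH3:5])cc1`

Look at Si5-C3, the bond that has to be made, and Si5-C9, the bond that has to be broken, as you read this reaction: `COc1ccc([C:3]2=[CH:2][CH:1]=[CH:7][C@@H:9]2[SiH3:5])cc1>>COc1ccc([C@@:3]2([SiH3:5])[CH:2]=[CH:1][CH:7]=[CH:9]2)cc1`. As drawn, from left to right, this step is a [1,5]-sigmatropic shift of a silyl group around a cyclopentadiene ring.

What is the reactant? You have a ring of five carbons, C3, C2, C1, C7 and C9, and it holds two double bonds, C3-C2 and C1-C7. C9 is the saturated ring carbon, and it bears a hydrogen and the silyl group, attached through Si5. What sits on the other ring carbons? C2, C1 and C7 each bear one hydrogen, and C3 bears a para-methoxyphenyl group and no hydrogen. The methoxy group and the benzene ring take part in none of the bond changes as drawn, and Si5 keeps its three hydrogens on both sides.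

Where does the silicon have to go? C3 and C9 are bonded to each other in the ring, so the silyl group ends on the neighbouring ring carbon.

Now take the bonds one by one. Si5-C9 breaks and Si5-C3 forms. C3-C2 drops to a single bond, and so does C1-C7. C9-C7 rises to a double bond, and so does C2-C1.

What is new in the product? C3 is now the saturated ring carbon, bearing the silyl group and the para-methoxyphenyl group, and C9 is now a doubly bonded ring carbon that bears one hydrogen.

Gas phase, electronic energies, barriers from the reactant at its lowest located minimum; the geometries come from B3LYP-D3(BJ)/def2-SVP. Between M06-2X/def2-TZVP and ωB97M-V/def2-TZVP this step's barrier moves by +0.5 kcal/mol: from 13.9 kcal/mol to 14.4 kcal/mol. The class's own record, 212 steps computed alike: a median move of +1.0 kcal/mol, eight of ten from +0.7 kcal/mol to +1.1 kcal/mol: this step lies under the lower end of that span. For a next step of this class computed alike: add the class's median to the barrier at M06-2X/def2-TZVP and allow for 0.3 kcal/mol: so near the sum came to the barrier at ωB97M-V/def2-TZVP in eight of ten or more of these steps. For this step the sum is 14.9 kcal/mol and the barrier at ωB97M-V/def2-TZVP 14.4 kcal/mol: 0.5 kcal/mol apart, outside the allowance.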